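`COC(=O)c1ccc[c:2]([N:1]=[N+:6]=[N-:7])[n:4]1`

The substrate is a pyridine ring with a group on each carbon next to its nitrogen N4: an azide group on C2 and a methyl ester group on the carbon at the other side of N4. The three remaining ring carbons each carry a hydrogen. The azide group is a chain of three nitrogens, with N1 bonded to C2, N6 in the middle and N7 at the end; as drawn, N6 bears a formal positive charge and N7 a formal negative charge. The reaction as drawn is `COC(=O)c1ccc[c:2]([N:1]=[N+:6]=[N-:7])[n:4]1>>COC(=O)c1ccc[c:2]2[n:1][n:6][n:7][n:4]12`. Read along the atoms, N7, N6, N1, C2 and N4 make a chain of five, and the two ends of that chain are N7 and N4. Joining these ends closes a ring, so N4-N7 forms and is the one new bond of the step. Both sides hold the same atoms, and the drawn reaction breaks no bond. The product has a five-membered ring of four nitrogens and one carbon, and this ring shares C2 and N4 with the six-membered ring. N4 now has three neighbours: C2, the carbon bearing the ester group, and N7. The formal charges of the azide group are absent from the drawn product. What does this ring closure cost?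

No structure was relaxed in a solvent: each number there rests on single points at the gas-phase geometries and is set against the gas phase; energies are electronic, at B3LYP-D3(BJ)/def2-SVP, the barrier counted from the minimum at the reactant end of the path; 0.5 kcal/mol or less counts as about the same. For the closure of N4-N7 the calculation gives a barrier of 20.9 kcal/mol in the gas phase. The ester group stays on the carbon next to N4 in both structures as drawn. The conductor-like model lowers the barrier by 1.0 kcal/mol in acetonitrile and lowers it by 0.5 kcal/mol in toluene: the second counts as about the same as in the gas phase. SMD lowers the barrier by 2.0 kcal/mol in acetonitrile and lowers it by 1.3 kcal/mol in toluene. Between the conductor-like model and SMD the barrier differs most for acetonitrile: by 1.0 kcal/mol, SMD's being the lower. N7 is the atom of the azide group that ends up bonded to the pyridine nitrogen. The charges are IAO charges. The labelled atoms are C2, the ring carbon that bears the azide group, N1, N6 and N7 of that group, and the ring nitrogen N4; at them N4-N7 forms, C2-N1 gains double-bond character and N6-N7 drops in bond order. Signs aside, the labelled atoms bear 0.38 e less charge at the transition state than at the reactant end of the path. Take 100 steps computed alike whose labelled atoms bear over 0.10 e less charge, signs aside, at the transition state: acetonitrile in the conductor-like model lowers the barrier in 31 of them, leaves it about the same in 36 and raises it in 33; this step is among the 31 with the lower barrier; in SMD acetonitrile lowers this step's barrier.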